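Read the step as drawn: `C([C@]1(CNc2cc(NCc3ccccc3)n3c(c(cn3)C(C)C)n2)C[N:8](CC1)CCC[CH2:7][Br:6])O>>C(C)(C)c1cnn2c(cc(nc12)NC[C@@]1(CC[N+:8]2(C1)[CH2:7]CCC2)CO)NCc1ccccc1.[Br-:6]`. What sits on the reacting atoms? N8 is a ring nitrogen with three carbon substituents and no hydrogen: two of the carbons belong to its ring, and the third opens an unbranched chain of four carbons. C7, the methylene carbon at the tip of that chain, holds Br6 and two hydrogens. The ring carbon next but one to N8 carries a hydroxymethyl group and the side chain with the fused bicyclic ring system.

Which bonds have to change? N8-C7 forms and C7-Br6 breaks, and the list of changing bonds holds these two alone. Both partners lie in one molecule, so a ring closes: the product holds a new five-membered ring beside the old five-membered one, its nitrogen carries four carbons, and bromide stands apart. As drawn, the step is a ring closure in which an amine drives out bromide from its own chain.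

What has to be known about the saddle point? How long are the two bonds at that one carbon? The transition state has lengths of 2.02 Å for N8-C7 and 2.49 Å for C7-Br6 at the transition state. Set beside these are a C7-Br6 distance of 1.95 Å at the reactant end of the path and an N8-C7 distance of 1.51 Å in the path's last minimum.

What bonding do those lengths carry? On the terms used, Wiberg bond orders are those of GFN2-xTB. The saddle point has an N8-C7 bond order of 0.34 in the transition state beside a C7-Br6 bond order of 0.54.

How high is the climb to this structure? One convention comes before any height: the scale is gas-phase electronic energy, from the path's first minimum, where nothing else is named. The neural network potential OrbMol v2 gave the coordinates and energies. The calculation arrives at a barrier that comes to 24.2 kcal/mol. The path was followed from one initial conformer.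

And where does the step finish? For the two sides the computed figure is a -0.2 kcal/mol reaction energy from one end of the path to the other, the products staying together as an ion pair. The potential approximates ωB97M-V with def2-TZVPD.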